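Let us put the step on the board and read it slowly: `C[S:2][O:7][C@H:8](c1cccc([N+](=O)[O-])c1)[C:6]#[CH:9]>>C[S@:2]([CH:9]=[C:6]=[CH:8]c1cccc([N+](=O)[O-])c1)=[O:7]`. On the left, S2 carries a methyl group and is bonded to O7. O7 is bonded to C8, and C8 carries a hydrogen, a benzene ring with a nitro group in the meta position, and the alkyne carbon C6. The triple bond runs from C6 out to the terminal carbon C9, which holds a hydrogen. On the right, S2 keeps its methyl group, and C9, C6 and C8 make up an allene. C8 keeps its hydrogen and its ring, and C9 keeps its hydrogen.

Reading across, we see that C9-S2 forms and C8-O7 breaks. C6-C8 rises to a double bond, and so does O7-S2. C9-C6 is drawn triple on the left and double on the right. The step drawn here, read from left to right, is a [2,3]-sigmatropic rearrangement of a propargylic sulfenate to an allenyl sulfoxide. At the saddle point, S2, O7, C8, C6 and C9 form a ring of five atoms.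

We have the saddle point and the minima on both sides optimised at B3LYP-D3(BJ)/def2-SVP in gas phase. Every other level we take up is a single point on those structures. So what we can ask is this: how high is the barrier at each level, and how far apart do the levels put it? What is the energy of the step from end to end at each one?

Our convention comes first: unless something else is named, an energy here is an electronic energy at B3LYP-D3(BJ)/def2-SVP in the gas phase and a barrier is counted from the reactant at its lowest located minimum. The basis set is the first thing we swap: in electronic energy in the gas phase, the change from B3LYP-D3(BJ)/def2-SVP to B3LYP-D3(BJ)/6-31G(d)//B3LYP-D3(BJ)/def2-SVP lowers the barrier, counted from the reactant at its lowest located minimum, by 1.2 kcal/mol. Next we swap functional and basis set at once: in electronic energy in the gas phase, the change from B3LYP-D3(BJ)/def2-SVP to PBE0-D3(BJ)/def2-TZVP//B3LYP-D3(BJ)/def2-SVP lowers the barrier, counted from the reactant at its lowest located minimum, by 3.4 kcal/mol.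

Now the barriers themselves, with the levels in that same sequence: keeping the structures of the saddle point and of the minima on both sides as B3LYP-D3(BJ)/def2-SVP gave them, the barrier in electronic energy above the reactant at its lowest located minimum in the gas phase is 18.4 kcal/mol at B3LYP-D3(BJ)/def2-SVP, 17.2 kcal/mol at B3LYP-D3(BJ)/6-31G(d) and 15.0 kcal/mol at PBE0-D3(BJ)/def2-TZVP.

That leaves the two ends of the path, the sulfenate on one side and the allenyl sulfoxide on the other. The calculation finds a reaction energy of 1.0 kcal/mol in electronic energy between the reactant and the product, each at its lowest located minimum at B3LYP-D3(BJ)/def2-SVP in the gas phase. With the other basis set we write down a reaction energy of -2.3 kcal/mol in electronic energy between the reactant and the product, each at its lowest located minimum at B3LYP-D3(BJ)/6-31G(d)//B3LYP-D3(BJ)/def2-SVP in the gas phase. The last entry on the board is a reaction energy of -13.1 kcal/mol in electronic energy between the reactant and the product, each at its lowest located minimum at PBE0-D3(BJ)/def2-TZVP//B3LYP-D3(BJ)/def2-SVP in the gas phase.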